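I read the drawn step: `C/[CH:6]=[CH:10]\CO.Fc1c(F)c(F)c([C:1](=[O:3])[O:8][OH:5])c(F)c1F>>C[C@@H:6]1[C@H:10](CO)[O:5]1.Fc1c(F)c(F)c([C:1]([OH:3])=[O:8])c(F)c1F`. C6 carries a methyl group, C10 carries a hydroxymethyl group, and a double bond joins the two. On the other side, C1 carries a benzene ring with five fluorine atoms. O3 is doubly bonded to C1 and O8 singly. O8 is tied to O5, and O5 holds H5.

Now I go through the bonds. C6-O5 and C10-O5 form. O5-O8 breaks. O5-H5 breaks and H5-O3 forms. C6-C10 drops to a single bond. C1-O3 drops to a single bond, and O8-C1 rises to a double bond. The product carries a three-membered ring of two carbons and one oxygen.

As drawn, from left to right, this step is an epoxidation of an alkene by a peracid (the Prilezhaev reaction).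

So how high is the barrier? Which kind of energy do I mean by that, and from which zero do I count? I fix a convention. What follows is electronic energy at ωB97M-V/def2-TZVP on geometries from B3LYP-D3(BJ)/def2-SVP in the gas phase wherever nothing else is named, with each barrier counted from the separated molecules. I take a 15.1 kcal/mol barrier in electronic energy above the separated molecules at ωB97M-V/def2-TZVP//B3LYP-D3(BJ)/def2-SVP in the gas phase as my anchor.

Now the kinds of energy, one at a time. Zero-point energy is the vibrational energy that a molecule keeps even in its lowest quantum state. With that term included, I write down a 15.0 kcal/mol barrier in electronic energy with zero-point energy above the separated molecules at ωB97M-V/def2-TZVP//B3LYP-D3(BJ)/def2-SVP in the gas phase. Enthalpy is next, and I note a 14.9 kcal/mol barrier in enthalpy above the separated molecules at ωB97M-V/def2-TZVP//B3LYP-D3(BJ)/def2-SVP in the gas phase. Then comes free energy, where the harmonic treatment gives a 26.5 kcal/mol barrier in free energy (harmonic, 1 atm) above the separated molecules at ωB97M-V/def2-TZVP//B3LYP-D3(BJ)/def2-SVP in the gas phase. I change the treatment of the low modes, and the calculation arrives at a 28.1 kcal/mol barrier in free energy (low modes after Grimme, 1 atm) above the separated molecules at ωB97M-V/def2-TZVP//B3LYP-D3(BJ)/def2-SVP in the gas phase.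

Last comes the standard state. The harmonic treatment now stands at a 24.6 kcal/mol barrier in free energy (harmonic, 1 M) above the separated molecules at ωB97M-V/def2-TZVP//B3LYP-D3(BJ)/def2-SVP in the gas phase. With the low modes treated after Grimme, I have a 26.2 kcal/mol barrier in free energy (low modes after Grimme, 1 M) above the separated molecules at ωB97M-V/def2-TZVP//B3LYP-D3(BJ)/def2-SVP in the gas phase.

Now the zero. The two partners can start as separated molecules or as a complex. From the complex I get a 21.6 kcal/mol barrier in electronic energy above the complex of the two partners at ωB97M-V/def2-TZVP//B3LYP-D3(BJ)/def2-SVP in the gas phase. The same zero in free energy carries a 21.2 kcal/mol barrier in free energy (low modes after Grimme, 1 M) above the complex of the two partners at ωB97M-V/def2-TZVP//B3LYP-D3(BJ)/def2-SVP in the gas phase. How far apart do the two zeros lie? Counted from the complex of the two partners the barrier in electronic energy at B3LYP-D3(BJ)/def2-SVP in the gas phase is 10.2 kcal/mol higher than counted from the separated molecules. One caution: in a basis of this size each partner borrows the other's basis functions once the two are close, which lowers the complex and the transition state by a few kcal/mol against the separated molecules (basis-set superposition).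

Where does the step lead? The path has a -64.0 kcal/mol reaction energy in electronic energy between the minima at the two ends of the path at B3LYP-D3(BJ)/def2-SVP in the gas phase. The step shows a -63.3 kcal/mol reaction energy in electronic energy between the minima at the two ends of the path at ωB97M-V/def2-TZVP//B3LYP-D3(BJ)/def2-SVP in the gas phase.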